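The bonds to be made and broken are read off the reaction as drawn, `COc1ccc(/[CH:9]=[CH:2]/[CH2:4][Si:8](F)(F)F)cc1>>COc1ccc([C@@H:9]([CH:2]=[CH2:4])[Si:8](F)(F)F)cc1`: Si8-C9 is the new bond and Si8-C4 is lost. As drawn, from left to right, this step is a 1,3-silyl shift of an allylsilane. One neutral molecule goes in and one neutral molecule comes out, and the two are isomers: no atom enters or leaves, and the step has no partner.

In the reactant, Si8 carries three fluorine atoms and is bonded to the methylene carbon C4. C4 bears two hydrogens and is joined to C2. C2 bears one hydrogen and is joined by a double bond to C9. C9 bears one hydrogen and the aryl ring, and the ring and C4 are drawn trans across that double bond. The aryl ring is a six-membered benzene ring, and a methoxy group stands para to the ring carbon that carries C9. The reactant has no stereocentre.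

In the product, Si8 is bonded to C9, and the trifluorosilyl group is intact. The carbon chain C9, C2, C4 keeps its connectivity, with C2 as its middle atom, but the two carbon-carbon bonds exchange their drawn orders: C4-C2 rises to a double bond and C2-C9 drops to a single bond. C4 is then a terminal methylene carbon and, with C2, forms a vinyl group. C9 now carries four different substituents: a hydrogen, the para-methoxyphenyl ring, the trifluorosilyl group and the vinyl group. It is a stereocentre, and the product is drawn as one enantiomer.

At the reacting atoms, then, the carbon that gives up silicon, C4, bears hydrogens alone besides its bonds to C2 and Si8, whereas the carbon that receives silicon, C9, bears the aryl ring. The silicon has three fluorine atoms and one carbon as its neighbours on both sides of the arrow. No hydrogen moves, and the methoxy group and the aryl ring keep all their drawn bonds.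

Energies are electronic, at B3LYP-D3(BJ)/def2-SVP in the gas phase, counted from the minimum at the reactant end of the path; how far a bond has come means the share made of its change in Wiberg bond order between the path's two ends. 47.6 kcal/mol is the barrier, +6.1 kcal/mol the reaction energy. At the saddle point Si8-C9 measures 2.17 Å (bond order 0.34) and Si8-C4 measures 2.22 Å (bond order 0.31). There the two forming and breaking bonds have come 53% of their way on the mean; in its class, 151 steps computed alike, the median is 51% and eight of ten lie between 49% and 53%: this step lies at the upper edge of that span, within a point of its end. Up to a reaction energy of +4.1 kcal/mol, their median, these steps make up the less uphill half, with saddle points at a median of 51%; the other half at 52%: within a point of each other: in this class the two halves do not part; this step is of the more uphill half. Its class beside two others computed alike, in the order of their median reaction energies; each gives that median and the median of how far the bonds have come at the saddle points: a 1,3-dipolar cycloaddition of a nitrile ylide to an alkyne, 94 steps: -88.7 kcal/mol, 18%; a [3,3]-sigmatropic rearrangement of an allylic imidate to an amide (the Overman type), 127 steps: -20.0 kcal/mol, 45%; this step's class, 151 steps: +4.1 kcal/mol, 51%. Over the steps of this step's class the bond in Si8-C9's place is the further along at the saddle point in 0 of every 100, the one in Si8-C4's place in 98; in 2 the two are level or no call can be made; in this step Si8-C4 is the further along. Eight of ten or more of the steps of this step's class keep within 2 points of its median; allow for as much on a next step of the class.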